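Which bonds have to change in `COC(=O)C[C:6]1([N+:1](=[O:8])[O-:7])CC[CH2:5]1>>COC(=O)C[C:6]1=[CH:5]CC1.[N:1](=[O:8])[OH:7]`, and what barrier does this step have?

H5-O7 has to form, and H5-C5 and C6-N1 have to break. As drawn, from left to right, this step is a five-centre loss of nitrous acid from a nitroalkane.

The reactant is a cyclobutane, and its reacting ring atoms C6 and C5 stand next to each other. C6 carries no hydrogen: its four bonds go to C5, to a ring methylene, to the nitro nitrogen N1 and to a methylene side chain that ends in a methyl ester group. C5 is itself a ring methylene, and H5 is one of its two hydrogens. The nitro group is drawn with a positive charge on N1, a double bond from N1 to O8, and a single bond from N1 to O7, which bears the negative charge. O7 is the oxygen that takes up H5.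

The organic product is a cyclobutene: C5-C6 rises to a double bond, C6 now bears the side chain and no nitrogen, and C5 bears one hydrogen. In the nitrous acid, O7 carries the former H5 as a hydroxyl group, and both formal charges are gone.

On geometries from B3LYP-D3(BJ)/def2-SVP throughout: electronic energies in the gas phase, with barriers from the reactant at its lowest located minimum. From M06-2X/def2-TZVP to ωB97M-V/def2-TZVP this step's barrier goes from 51.9 kcal/mol to 50.5 kcal/mol: by -1.4 kcal/mol. Its class, 94 steps computed alike, has a median of -1.5 kcal/mol for that change, with eight of ten from -1.8 kcal/mol to -1.0 kcal/mol: this step lies inside that span. The barrier at ωB97M-V/def2-TZVP of a next step computed alike is estimated by its barrier at M06-2X/def2-TZVP with the class's median added, give or take 0.5 kcal/mol: the sum lay that near in eight of ten or more of the steps counted. With no median added, this step's two barriers, 51.9 kcal/mol and 50.5 kcal/mol, are 1.4 kcal/mol apart; the sum comes to 50.4 kcal/mol with the median, 0.1 kcal/mol away: within the allowance. The 94 steps counted include this step.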